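Groups first, read straight off `CC[C:9](C)=[N+:5]=[N-:2].CCO[C:7]#[CH:6]>>CCO[C:7]1=[CH:6][C@@:9](C)(CC)[N:5]=[N:2]1`: C9 carries a methyl and an ethyl group, C7 an ethoxy group through its oxygen, and C6 a single hydrogen.

The step drawn here, read from left to right, is a 1,3-dipolar cycloaddition of a diazo compound to an alkyne.

Left side, two molecules. The diazo compound is a chain of three atoms: C9 is double-bonded to N5, and N5 is double-bonded to the terminal N2, with a formal plus charge on N5 and a formal minus charge on N2. The alkyne has its triple bond between C6 and C7, and C6 is its open end. Right side, one molecule: a five-membered ring of three carbons and two nitrogens. Two bonds are new. C9-C6 forms, joining the diazo carbon to the hydrogen-bearing alkyne carbon. N2-C7 forms, joining the terminal nitrogen to the oxygen-bearing alkyne carbon. C9-N5 drops to a single bond. C6-C7 drops to a double bond. N5 and N2 carry no formal charge on the product side. C9 now has four different neighbours, namely the methyl group, the ethyl group, C6 and N5, and the product is drawn with one defined configuration at that atom.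

One set of geometries, optimised at B3LYP-D3(BJ)/def2-SVP, serves both levels; reaction energies are differences between the separate, relaxed molecules of the two sides; the energies are electronic, in the gas phase.

For this step the calculation gives a reaction energy of -63.4 kcal/mol at M06-2X/def2-TZVP and of -69.2 kcal/mol at ωB97M-V/def2-TZVP; the shift is -5.8 kcal/mol.

Within the class, over 479 counted steps, the median shift is -5.3 kcal/mol and eight of ten fall between -6.2 kcal/mol and -4.4 kcal/mol; among those counted, this step lies inside that span.

For a further step in this class, its reaction energy at M06-2X/def2-TZVP less 5.3 kcal/mol stands for the one at ωB97M-V/def2-TZVP; 0.9 kcal/mol is the margin, as far as that span reaches from the median; the margin tells how well the one level can stand in for the other in this class, not how accurate either is.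

For this step the rule yields -63.4 kcal/mol less 5.3 kcal/mol, that is -68.7 kcal/mol; the calculation at ωB97M-V/def2-TZVP has -69.2 kcal/mol, 0.5 kcal/mol away, inside the margin.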